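The forecaster could see the drawn structures, the list of bonds that change, the method and the medium; it could see no length, no bond order and no energy of the calculation. The reactant is `C[CH:8]([N:2]=[CH2:1])[CH3:5]`. In it the imine carbon C1 carries H1 and is doubly bonded to N2, and N2 is bonded to C8, which bears two methyl groups, one of them C5. The products are `C[CH:8]=[N+:2]=[CH-:1]` and methane, `[CH4:5]`. Set side by side, the drawings show what must change. C8-C5 breaks, C1-H1 breaks, and C5-H1 forms as the new bond of methane. C8-N2, drawn single in the reactant, rises to a double bond in the product, where N2 carries a formal positive charge and C1 a formal negative one. At the transition state the reacting atoms C1, N2, C8, C5 and H1 form a ring of five atoms.

On the barrier, the forecaster reasoned from three costs. It reasoned that a carbon-carbon single bond has to be given up, and mistook this bond, which is aza-allylic, for an unactivated one. It reasoned further that the bond from C1 to H1 should be a strong one of vinylic type. The methyl group was expected to accept the hydrogen with poor orbital overlap. The forecaster thought that the second methyl group on C8 would stabilise the developing double bond to nitrogen only slightly, and that the lone pair on nitrogen would help to push C5 out. The forecaster concluded that the barrier should be very high.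

On the geometry, the forecaster pictured the methyl group as a nearly detached, flattened fragment between C8 and H1, so that the distance from C8 to C5 should be much beyond a normal single bond. The forecaster expected the bond from C1 to H1 to be clearly stretched but not fully broken, with H1 shared between C1 and C5. The forecaster argued that both breaking bonds would be substantially elongated and that the imine skeleton would be bending toward the more linear cumulated shape of the product. It reasoned as well that the charge-separated fragment should be costly to make. The transition state was therefore expected to be late.

The RGD1 data set gives the saddle point and the energies: electronic energies at B3LYP-D3/TZVP in the gas phase, each side as the set optimised it, each molecule on its own. Ours, on the set's geometries, are the bond orders (Wiberg, IAO basis) and the IAO charges, at B3LYP-D3(BJ)/def2-SVP. The set assigned the saddle point to this reaction with a trained classifier, and it reports no path followed from it at a DFT level.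

The geometry of the five-membered ring comes first, beginning with the carbon-carbon distance. The optimised saddle point has C8-C5 at 2.43 Å at the transition state. The forecast of 2.40 Å for C8-C5 came out 0.03 Å too short, which counts as a hit. The hydrogen sits between two carbon atoms, and the computed structure shows C1-H1 at 1.37 Å. For this distance, the forecast of 1.40 Å for C1-H1 came out 0.03 Å too long, which counts as a hit. On the other side of H1, the calculation finds C5-H1 at 1.43 Å.

The bond orders translate these distances into shares of change between reactant and product. For the two bonds to hydrogen: C5-H1 has made 47% of its change in bond order, and C1-H1 has made 46% of its change in bond order. At the transition state, C5-H1 and C1-H1 are about equally far along. For the carbon-carbon bond, C8-C5 has made 64% of its change in bond order at the transition state. The bond from C8 to nitrogen appears as C8-N2 with a bond order of 1.37. The measure of evenness among the changing bonds is a synchronicity of 0.89 at the transition state. On average the three forming and breaking bonds stand at 53% of their change in bond order at the transition state. As to the look of the saddle point, the blind forecast that the transition state would be late does not hold: the saddle point is central.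

The energies remain. Between the reactant and the two products lies a reaction energy that comes to 41.8 kcal/mol. The back reaction, methane adding to the dipolar fragment, has a reverse barrier above the separate products that comes to 39.0 kcal/mol. In the forward direction the data set has an 80.7 kcal/mol barrier above the reactant. The blind forecast of 100.0 kcal/mol for the barrier came out 19.3 kcal/mol too high.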